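The structure is `c1(-c2nc(sc2)N2CC[CH:1]([C:6](=[O:2])[N:5]3[CH2:3]CNC[CH2:4]3)CC2)ccc(Br)cc1` From the benzene ring bearing bromine, the path runs into a thiazole ring, whose carbon between sulfur and nitrogen holds the nitrogen of a piperidine ring. The opposite carbon of that piperidine, C1, carries the carbonyl carbon C6, which bears O2 and is bonded to N5 of a piperazine ring. The moving part is C6-N5. No bond forms or breaks: this is a turn about the carbon-nitrogen bond of a tertiary amide. N5 also holds the ring methylenes C3 and C4, and the far nitrogen of the piperazine carries a hydrogen. C3 and C4 trade places: C3 is on the side of O2 at the start, C4 at the end. C3 and C4 are alike in the drawing, so any gap between the ends comes from the shape of the rest. Structures and energies were produced by OrbMol v2, a neural network potential.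

The forecaster began from N5 donating its lone pair into the carbonyl, which gave the bond partial double character and held the amide flat. Turning the bond broke that donation, and this loss was taken as the bulk of the barrier. At the transition state the forecaster pictured N5 pyramidalized, its lone pair lying roughly in the carbonyl plane and the bond stretched toward a carbon-nitrogen single bond. Further features were thought to trim the barrier below that of a simple dialkyl amide: the branched carbon C1 crowded whichever of C3 and C4 sat on its side, with part of that strain released on twisting, while the remote ring amine withdrew slightly from N5 and the chair constrained it. With no surroundings to stabilize the polar amide, the barrier was pitched a little under its usual figure. The thiazole and bromophenyl groups were judged too far away to matter, and the near equivalence of C3 and C4 pointed to ends almost equal in energy.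

Gas-phase electronic energy is meant, counted from the first minimum, where nothing else is named. The computation shows a barrier of 14.0 kcal/mol in electronic energy. The barrier comes from a single initial conformer. The guess for the barrier in electronic energy, 15.0 kcal/mol, ended up 1.0 kcal/mol too high. The same path carries a free energy barrier of 13.5 kcal/mol at 298 K (low modes treated after Grimme). Just one of the two paths over the top was followed. End minus start is -0.8 kcal/mol in electronic energy, too little to call one the lower. In free energy at 298 K the end lies at -0.1 kcal/mol against the start. Turning to the geometry, C6-N5 comes to 1.44 Å in the transition state, against 1.36 Å at the start and 1.36 Å at the end. The guess for the axis at the transition state, 1.45 Å, lay 0.01 Å too long. The total of the bond angles around N5 is 360° at the start, about 340° at the saddle and 360° at the end. At the start the dihedral angle O2-C6-N5-C3 is about 0°, at the transition state 63°, at the end about -175°. The dihedral angle O2-C6-N5-C4 is about 175° at the start, -66° at the transition state and about 0° at the end. At the transition state C3 and C4 straddle the carbonyl plane and lean toward O2. C6-C1 stands at 1.51 Å at the saddle point, against 1.52 Å at the start and 1.52 Å at the end. C6-O2 is 1.22 Å at the start, 1.21 Å at the saddle point and 1.22 Å at the end. The potential approximates ωB97M-V/def2-TZVPD.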